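A: Start with the drawn reactant, `[H]/[N:3]=[C:2](\N)C[CH:6]([CH3:1])[NH2:4]`. C2 is the amidine carbon: it is doubly bonded to N3, which carries one hydrogen, and it also bears an amino group and a methylene group. That methylene links C2 to C6. C6 holds one hydrogen, the methyl carbon C1 and the amino nitrogen N4, and H4 is one of the hydrogens on N4.

B: And the product, `[H]/N=C/CC(C)(N)N`?

A: There the methyl carbon C1 sits on C2, and N3 is an amino nitrogen that carries the former H4. C6 is an imine carbon, doubly bonded to N4. Read bond by bond: C1-C6 breaks and C2-C1 forms, N4-H4 breaks and N3-H4 forms. C6-N4 rises to a double bond, and C2-N3 drops to a single bond.

B: So a methyl group and a hydrogen both change places, across the methylene bridge. What do the reacting atoms look like at the saddle point?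

A: They form a ring of six atoms there: C1, C2, N3, H4, N4 and C6.

B: Then my questions. How high is the barrier for shifting a methyl group this way? And how does that number differ among the levels applied to the same optimised structures?

A: The convention comes before any energy: the level is B3LYP-D3(BJ)/def2-SVP in the gas phase and the energies are given in electronic energy, unless something else is named; a barrier is counted from the minimum at the reactant end of the path.

B: Go on, in the order of the level names.

A: For the saddle point and its neighbours, the barrier in electronic energy above the minimum at the reactant end of the path in the gas phase, always with the saddle point and the minima on both sides as optimised at B3LYP-D3(BJ)/def2-SVP, comes to 69.1 kcal/mol at B3LYP-D3(BJ)/def2-SVP, 70.8 kcal/mol at B3LYP/def2-SVP, 76.2 kcal/mol at M06-2X/def2-TZVP and 75.6 kcal/mol at ωB97M-V/def2-TZVP.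

B: What does the product end look like in energy?

A: At the geometry's own level the step has a 10.6 kcal/mol reaction energy in electronic energy between the minima at the two ends of the path at B3LYP-D3(BJ)/def2-SVP in the gas phase. Leaving out the dispersion term gives an 11.0 kcal/mol reaction energy in electronic energy between the minima at the two ends of the path at B3LYP/def2-SVP//B3LYP-D3(BJ)/def2-SVP in the gas phase. The third level yields an 8.8 kcal/mol reaction energy in electronic energy between the minima at the two ends of the path at M06-2X/def2-TZVP//B3LYP-D3(BJ)/def2-SVP in the gas phase, and the fourth yields an 8.5 kcal/mol reaction energy in electronic energy between the minima at the two ends of the path at ωB97M-V/def2-TZVP//B3LYP-D3(BJ)/def2-SVP in the gas phase.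

B: Now the shifts of the barrier against the geometry's own level, same order. What is the share of the dispersion term?

A: In this calculation, at B3LYP-D3(BJ)/def2-SVP, in electronic energy, the D3(BJ) dispersion term lowers the barrier, counted from the minimum at the reactant end of the path, by 1.7 kcal/mol.

B: And the two single-point levels with the other basis set?

A: For the one, set against B3LYP-D3(BJ)/def2-SVP, M06-2X/def2-TZVP//B3LYP-D3(BJ)/def2-SVP raises the barrier, counted from the minimum at the reactant end of the path, by 7.1 kcal/mol, both in electronic energy in the gas phase.

B: The other?

A: There, set against B3LYP-D3(BJ)/def2-SVP, ωB97M-V/def2-TZVP//B3LYP-D3(BJ)/def2-SVP raises the barrier, counted from the minimum at the reactant end of the path, by 6.5 kcal/mol, both in electronic energy in the gas phase.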